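`C[C@H:6]1[C:9](C2CC2)=[CH:3][CH2:7][S:2]1(=O)=O`

A methyl group sits on C6 and a cyclopropyl group on the neighbouring C9 in this step: `C[C@H:6]1[C:9](C2CC2)=[CH:3][CH2:7][S:2]1(=O)=O>>C/[CH:6]=[C:9](/C1CC1)[CH:3]=[CH2:7].O=[S:2]=O`. As drawn, from left to right, this step is a cheletropic loss of sulfur dioxide from a 3-sulfolene to a diene. The reactant `C[C@H:6]1[C:9](C2CC2)=[CH:3][CH2:7][S:2]1(=O)=O` is a five-membered ring of one sulfur and four carbons. Its sulfur, S2, carries two oxygens and is bonded to C6 and C7. C6 is a drawn stereocentre and has one hydrogen besides the methyl group. C7 is a methylene carbon. C9 and C3 share the ring's double bond, and C3 has one hydrogen. The product side holds two molecules, the diene `[CH2:7]=[CH:3]/[C:9](=[CH:6]\C)C1CC1` and sulfur dioxide `O=[S:2]=O`. The C6-S2 bond breaks, and the C7-S2 bond breaks as well. No new bond appears between atoms that were apart in the reactant. The C6-C9 bond rises to a double bond, and the C3-C7 bond rises to a double bond. The C9-C3 bond drops to a single bond. In the diene, C6 and C7 are the two ends of the four-carbon chain: C6 holds the methyl group and is no longer a stereocentre, and C7 is a methylene end. The cyclopropyl group stands on C9, an inner carbon of the chain. S2 ends up bonded to its two oxygens alone. By reaction energy is meant the difference between the separate, relaxed molecules of the two sides; the energies are electronic, in the gas phase; one set of geometries, optimised at B3LYP-D3(BJ)/def2-SVP, serves both levels. This step's reaction energy is 3.2 kcal/mol at B3LYP/def2-SVP and 11.2 kcal/mol at B3LYP-D3(BJ)/def2-SVP: the reaction energy shifts by +8.0 kcal/mol. Within the class, over 493 counted steps, the same change of level shifts the reaction energy by +7.6 kcal/mol in the median, by +6.3 kcal/mol to +10.1 kcal/mol in eight of ten; among those counted, this step lies inside that span. On a further step of the class, the estimate of the reaction energy at B3LYP-D3(BJ)/def2-SVP is the value at B3LYP/def2-SVP plus 7.6 kcal/mol, usually to within 2.5 kcal/mol (how far that span reaches from its median); the margin tells how well the one level can stand in for the other in this class, not how accurate either is. Applied to this step, the rule turns 3.2 kcal/mol into 10.8 kcal/mol (plus 7.6 kcal/mol); the value computed at B3LYP-D3(BJ)/def2-SVP is 11.2 kcal/mol, a gap of 0.4 kcal/mol, inside the margin.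

How often such an estimate holds was counted on some computed cases of the class; for further cases it may hold less often.

For steps of this kind the more reliable ωB97M-V/def2-TZVP puts the reaction energy about 9 kcal/mol higher than B3LYP-D3(BJ)/def2-SVP does, which would make it about +20 kcal/mol for this step.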